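On seeing `N#C[C:7](=[O:8])[CH:4]=[O:2]`, the forecaster thought of a fragmentation at the aldehyde end of the molecule. The drawn structures fix the bookkeeping. The formyl hydrogen H4 sits on C4, and C4 is joined to the ketone carbon C7, which carries O8 and the cyano group. In the products `[N-]=C=[C+:7][OH:8]` and `[C-:4]#[O+:2]`, the former H4 stands on O8 and C4 has left with O2. Hence O8-H4 forms, C4-C7 breaks and C4-H4 breaks, and the reacting atoms C4, H4, O8 and C7 close a ring of four atoms at the transition state.

The forecaster reasoned that a hydrogen shift through four centres would be costly, since the hydrogen would have to bridge two atoms that are not arranged in a line. It reasoned further that two bonds to carbon would be given up, while only an oxygen-hydrogen bond and the extra bonding within carbon monoxide would be won. The forecaster thought that the hydroxyl and cyano groups on the carbene carbon should stabilise the product fragment, and it expected this to pull the barrier down somewhat. The forecaster expected the distorted four-membered ring still to have to be paid for, and the guess for the barrier was made on that balance.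

On geometry, the forecaster argued that hydrogen transfer and fragmentation would proceed jointly. The carbon-carbon bond was therefore expected to be stretched but still holding, because the departing carbon would still need to keep the hydrogen. The hydrogen was expected to be roughly shared between its old and new partners, with the new bond to oxygen about midway between contact and full bond. Since making and breaking should both be about midway, the forecaster judged that the transition state would be central.

The geometry of the calculation comes next. The starting minimum has C4-C7 at 1.53 Å at the reactant end of the path and C4-H4 at 1.12 Å. The saddle point shows O8-H4 at 1.24 Å and C4-C7 at 2.14 Å and C4-H4 at 1.40 Å at the transition state. Beyond it, the hydroxyl group is complete, with O8-H4 at 0.99 Å at the product end of the path.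

How far each bond has changed is a matter of bond orders; charges are IAO charges and bond orders are Wiberg bond orders in the IAO basis, at B3LYP-D3(BJ)/def2-SVP. The calculation gives O8-H4 with a bond order of 0.40 at the transition state and C4-H4 with a bond order of 0.46. For the hydrogen transfer itself, at the transition state, C4-H4 and O8-H4 are about equally far along, and along the path C4-H4 and O8-H4 change together. For the cleavage, C4-C7 has covered 60% of the way to its product bond order at the transition state. Over the whole set, the three forming and breaking bonds have made 56% of their change in bond order on average. The calculation also gives a synchronicity of 0.96 at the transition state, and the path runs in one stage. The two carbon-oxygen bonds respond as well: the calculation finds C7-O8 with a bond order of 1.68 at the transition state and O2-C4 with a bond order of 2.31. In the resonance form drawn for the carbene, the bond from C7 to the cyano carbon also rises to a double bond and the carbon-nitrogen triple bond drops to a double bond. The migrating hydrogen carries 0.12 e on H4 at the reactant end of the path and 0.27 e on H4 at the transition state. The carbon that becomes the carbene centre carries 0.31 e on C7 at the reactant end of the path and 0.08 e on C7 at the transition state.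

The remaining question is the cost of this ring of four atoms. For that, energies are given in electronic energy at M06-2X/def2-TZVP//B3LYP-D3(BJ)/def2-SVP in the gas phase, unless something else is named, and a barrier is counted from the minimum at the reactant end of the path. The calculation gives a barrier of 55.3 kcal/mol in electronic energy above the minimum at the reactant end of the path at M06-2X/def2-TZVP//B3LYP-D3(BJ)/def2-SVP in the gas phase. The step as a whole comes with a reaction energy of 38.9 kcal/mol in electronic energy between the minima at the two ends of the path at M06-2X/def2-TZVP//B3LYP-D3(BJ)/def2-SVP in the gas phase.

The guesses can now be taken one at a time. On the look of the saddle point, the blind forecast that the transition state would be central holds: this is a central transition state. On the new bond to oxygen, the blind forecast of 1.32 Å for O8-H4 at the transition state came out 0.08 Å too long, which counts as a hit. On the carbon-carbon distance, the forecast of 1.90 Å for C4-C7 came out 0.24 Å too short. On the energy, the blind forecast of 50.0 kcal/mol for the barrier in electronic energy above the minimum at the reactant end of the path at M06-2X/def2-TZVP//B3LYP-D3(BJ)/def2-SVP in the gas phase came out 5.3 kcal/mol too low.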